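`C[Si:2](C)(C)[C:7](c1cccc(Cl)c1)=[O:6]`

A trimethylsilyl group and a phenyl ring with chlorine at its meta position both sit on the carbonyl carbon C7. The silicon of that group is Si2, and the carbonyl oxygen is O6. The step is drawn as `C[Si:2](C)(C)[C:7](c1cccc(Cl)c1)=[O:6]>>C[Si:2](C)(C)[O:6][C:7]c1cccc(Cl)c1`. As drawn, from left to right, this step is a 1,2-shift of silicon from carbon to oxygen in an acylsilane.

What stands on the left? The reactant is `C[Si:2](C)(C)[C:7](=[O:6])c1cccc(Cl)c1`, one neutral molecule with a carbon-oxygen double bond between C7 and O6 and a direct bond from Si2 to C7.

What stands on the right? The product is `C[Si:2](C)(C)[O:6][C:7]c1cccc(Cl)c1`, again one neutral molecule, a siloxycarbene: the silyl group is attached through oxygen, and C7 is a divalent carbon with no hydrogen.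

Which bonds are new, and which are gone? Si2-O6 is the new bond on the product side. Si2-C7 is lost. C7-O6 drops to a single bond.

How do the reacting atoms count their bonds on each side? Si2 has four on both sides, exchanging C7 for O6 as its partner. O6 has two on both sides: a double bond to C7 on the left, single bonds to C7 and Si2 on the right. C7 has four on the left, counting the double bond twice, and two on the right: one to O6 and one to the ring.

A single level serves throughout, B3LYP-D3(BJ)/def2-SVP in the gas phase, for geometries and harmonic frequencies too; in this class one molecule becomes another; a reaction energy here is the product side's energy less the reactant side's, taken between the reactant and the product, each at its lowest located minimum. In electronic energy the reaction energy is 28.2 kcal/mol, with zero-point energy 27.3 kcal/mol: this step's correction comes to -0.9 kcal/mol. Zero-point energy is what vibrations hold even at absolute zero; no molecule is gained or lost here, so the correction reflects stiffer or softer vibrations, not more or fewer of them. Over all 14,077 computed steps in which one molecule becomes another, whatever their class, none larger than 26 non-hydrogen atoms, the median of the corrections is 0.0 kcal/mol and four in five fall between -0.9 kcal/mol and +1.8 kcal/mol; so a step of no known class is estimated by its electronic reaction energy unchanged, with 1.8 kcal/mol as the margin. Set apart as this class, 105 counted steps show a median correction of -0.7 kcal/mol, with -0.9 kcal/mol to -0.3 kcal/mol for four in five; the step told here stands at the lower end of that range. To estimate the reaction energy with zero-point energy of a further step of this class, take 0.7 kcal/mol off its electronic reaction energy and allow 0.4 kcal/mol (how far that range reaches from its median); both margins are on the correction between the two kinds of energy, neither on the level's own error. This step by the coarser rule: 28.2 kcal/mol unchanged, against 27.3 kcal/mol from the calculation, a gap of 0.9 kcal/mol, inside that rule's margin of 1.8 kcal/mol. The class's rule, worked likewise: 28.2 kcal/mol less 0.7 kcal/mol gives 27.5 kcal/mol, 0.2 kcal/mol from the computed 27.3 kcal/mol, inside the class's margin of 0.4 kcal/mol; the nearer estimate is the class's.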